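Only one group differs between these two reactions: on the methylene carbon of the alkyne, the fluoro member carries a fluorine atom and the 1,3-dioxolan-2-yl member carries a 1,3-dioxolan-2-yl group. The diazo compound `CCC(C)=[N+]=[N-]` is common to both. The fluoro member is drawn as `CC[C:4](C)=[N+:6]=[N-:9].FC[C:8]#[CH:7]>>CC[C@:4]1(C)[N:6]=[N:9][C:8](CF)=[CH:7]1`, and the 1,3-dioxolan-2-yl member as `CC[C:4](C)=[N+:6]=[N-:9].C1COC(C[C:8]#[CH:7])O1>>CC[C@:4]1(C)[N:6]=[N:9][C:8](CC2OCCO2)=[CH:7]1`. In each, the terminal nitrogen N9 bonds to the inner alkyne carbon C8, and the diazo carbon C4 bonds to the terminal alkyne carbon C7. Both new bonds form in the same step, and a ring closes. C4-N6 drops to a single bond. The exchanged group stands on neither alkyne carbon: its methylene carbon is attached to C8, and C7 carries a hydrogen. The change thus sits one carbon away from an atom that gains a bond.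

What does the exchange do to the barrier? What happens at C8, the reacting atom closest to the group, and what happens at C7, at the far end of the alkyne? How evenly do the new bonds form, and where does the step end?

What follows is electronic energy at ωB97M-V/def2-TZVP on geometries from B3LYP-D3(BJ)/def2-SVP in the gas phase, with each barrier counted from the separated molecules, wherever nothing else is named. In the calculation, going from the fluoro member to the 1,3-dioxolan-2-yl member raises the barrier in electronic energy above the separated molecules at ωB97M-V/def2-TZVP//B3LYP-D3(BJ)/def2-SVP in the gas phase by 3.9 kcal/mol, from 7.7 kcal/mol to 11.6 kcal/mol.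

For the transition states, bond orders are Wiberg bond orders in the IAO basis and charges are IAO charges, at B3LYP-D3(BJ)/def2-SVP. The reacting atoms C4, N6, N9, C8 and C7 form a ring of five atoms at each saddle point, and the transition state is early in both members. The group stands one carbon away from C8. The bond to look at next is N9-C8. At C8, the fluoro member shows a charge of -0.08 e on C8 at the transition state of the fluoro member, and the 1,3-dioxolan-2-yl member shows a charge of -0.06 e on C8 at the transition state of the 1,3-dioxolan-2-yl member. Then comes C4-C7, at the other side of the ring. How far have the two new bonds come, and what charges stand on C4, N9 and C7? The two members are about the same in the mean share of their change in bond order that the two forming bonds have made, the charge on C4, the charge on N9 and the charge on C7, all at the transition state. How evenly do the two bonds change? The synchronicity at the transition state of the 1,3-dioxolan-2-yl member, 0.85, is larger than that at the transition state of the fluoro member, 0.78.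

Both steps end in a five-membered ring in which C4 holds the ethyl and methyl groups, N6 is doubly bonded to N9, and C7 is doubly bonded to C8: `CC[C@@]1(C)C=C(CF)N=N1` for the fluoro member and `CC[C@@]1(C)C=C(CC2OCCO2)N=N1` for the 1,3-dioxolan-2-yl member. Between the two sides of the step, the reaction energy in electronic energy between the separate, relaxed molecules of the two sides at ωB97M-V/def2-TZVP//B3LYP-D3(BJ)/def2-SVP in the gas phase for the 1,3-dioxolan-2-yl member, -60.2 kcal/mol, is higher than that for the fluoro member, -62.6 kcal/mol. With the method used for the geometries, the barrier in electronic energy above the separated molecules at B3LYP-D3(BJ)/def2-SVP in the gas phase for the fluoro member, 4.7 kcal/mol, is lower than that for the 1,3-dioxolan-2-yl member, 7.9 kcal/mol.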